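Two partners are drawn, `CC/[CH:6]=[N+:8](\C)[CH2-:9]` and `c1cc([C:5]#[CH:1])co1`. In the first, C6 bears an ethyl group and a hydrogen and is doubly bonded to N8, which carries a methyl group and the formal positive charge. C9, on the other side of N8, is a methylene end with the formal negative charge and no further substituent. In the second, a triple bond runs between C5, which bears a furyl ring, and C1, which bears a hydrogen. Each partner thus brings one substituted reacting carbon and one unsubstituted one: C6 and C5 are the substituted pair, C9 and C1 the unsubstituted pair.

These ends can meet in two ways. In the path named substituted carbon at unsubstituted carbon, `CC/[CH:6]=[N+:8](\C)[CH2-:9].c1cc([C:5]#[CH:1])co1>>CC[C@@H:6]1[N:8](C)[CH2:9][C:5](c2ccoc2)=[CH:1]1`, the new bonds are C6-C1 and C9-C5. Its product, `CC[C@H:6]1[CH:1]=[C:5](c2ccoc2)[CH2:9][N:8]1C`, has the ethyl-bearing C6 bonded to C1 and the furyl-bearing C5 bonded to C9. In the path named substituted carbon at substituted carbon, `CC/[CH:6]=[N+:8](\C)[CH2-:9].c1cc([C:5]#[CH:1])co1>>CC[C@H:6]1[N:8](C)[CH2:9][CH:1]=[C:5]1c1ccoc1`, the new bonds are C6-C5 and C9-C1, and in its product, `CC[C@@H:6]1[C:5](c2ccoc2)=[CH:1][CH2:9][N:8]1C`, the ethyl-bearing C6 and the furyl-bearing C5 are directly bonded. Each path closes a ring of five atoms, and in each C6-N8 drops to a single bond and C1-C5 drops to a double bond.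

A forecast made from these structures alone runs as follows. The forecaster reasoned that the furyl ring would polarise the triple bond and make C1 the more electrophilic site. The forecaster thought that the ethyl group would make C6 the more nucleophilic end. It reasoned that C6 meeting C1 would therefore be the electronically preferred pairing. The forecaster argued that substituents on adjacent ring carbons would carry a penalty. The forecaster expected that the substituted carbon at unsubstituted carbon path would have the lower barrier, and it guessed a size for the gap to the other path.

What follows is electronic energy at ωB97M-V/def2-TZVP on geometries from B3LYP-D3(BJ)/def2-SVP in the gas phase, with each barrier counted from the separated molecules, wherever nothing else is named. As for the order of the two paths, the blind forecast that the substituted carbon at unsubstituted carbon path would have the lower barrier does not hold: the barrier in electronic energy above the separated molecules at ωB97M-V/def2-TZVP//B3LYP-D3(BJ)/def2-SVP in the gas phase on the substituted carbon at substituted carbon path, -3.1 kcal/mol, is lower than that on the substituted carbon at unsubstituted carbon path, -1.7 kcal/mol. The blind forecast of 2.0 kcal/mol for the gap by which the substituted carbon at unsubstituted carbon path would lie below the other, both barriers taken in electronic energy above the separated molecules at ωB97M-V/def2-TZVP//B3LYP-D3(BJ)/def2-SVP in the gas phase, came out 3.4 kcal/mol too large.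

The substituted carbon at substituted carbon path is favoured over the substituted carbon at unsubstituted carbon path, of the paths computed: the barrier in electronic energy above the separated molecules at ωB97M-V/def2-TZVP//B3LYP-D3(BJ)/def2-SVP in the gas phase of the substituted carbon at unsubstituted carbon path lies 1.4 kcal/mol above that of the substituted carbon at substituted carbon path.

The saddle points themselves come next. Bond orders are Wiberg bond orders in the IAO basis and charges are IAO charges, at B3LYP-D3(BJ)/def2-SVP. The transition state is early in both paths. Each saddle point has its two forming bonds at unequal lengths. C9-C5 at the transition state of the substituted carbon at unsubstituted carbon path, 2.68 Å, is longer than C6-C1, 2.50 Å. For the rival path, C9-C1 at the transition state of the substituted carbon at substituted carbon path, 2.49 Å, is shorter than C6-C5, 2.70 Å.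

Charges on the reacting atoms are the next question. The two paths are about the same in the charge on C6 and the charge on C9, all at the transition state. The former alkyne carbons carry -0.25 e on C1 at the transition state of the substituted carbon at unsubstituted carbon path and -0.06 e on C5. At the rival saddle point they carry -0.23 e on C1 at the transition state of the substituted carbon at substituted carbon path and -0.08 e on C5.

The two ring products come next. The reaction energy in electronic energy between the separate, relaxed molecules of the two sides at ωB97M-V/def2-TZVP//B3LYP-D3(BJ)/def2-SVP in the gas phase on the substituted carbon at substituted carbon path, -93.4 kcal/mol, and that on the substituted carbon at unsubstituted carbon path, -93.3 kcal/mol, are about the same.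

A last look goes to the functional and basis on which the geometries were optimised: the barrier in electronic energy above the separated molecules at B3LYP-D3(BJ)/def2-SVP in the gas phase on the substituted carbon at substituted carbon path, -5.8 kcal/mol, is lower than that on the substituted carbon at unsubstituted carbon path, -4.0 kcal/mol.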